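The question: what happens to the bonds in the step `n1c(n[c:7](c2c1n([C@@H]1CCCc3c1cc(OC)cc3)c(n2)Br)[O-:1])N.C([CH2:4][Br:3])=C>>C1CCc2ccc(cc2[C@@H]1n1c2c(nc1Br)[c:7]([O:1][CH2:4]C=C)nc(n2)N)OC.[Br-:3]`, what does its transition state look like, and how high is its barrier?

O1-C4 forms and C4-Br3 breaks; these are the two bonds that the drawing changes. The drawing shows a halide displacement at carbon by an aryloxide. O1 belongs to the substrate, bears the formal negative charge and is bonded to C7, a ring carbon that also has a ring nitrogen as neighbour. That ring has six members, two of them nitrogen, carries an amino group and is fused to a five-membered ring. The five-membered ring carries a bromine of its own, and this bromine stands in the product as well. C4 belongs to the allyl bromide: it is a methylene carbon bearing Br3, with the carbon-carbon double bond right next to it. In the product O1 is bonded to both C7 and C4, and Br3 stands alone as bromide with the formal negative charge.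

Three things about the transition state are open. How long are O1-C4 and C4-Br3 at the saddle point? How much bond does each carry there? Which partner gives up charge?

The optimised structures have C4-Br3 of length 1.98 Å at the reactant end and an O1-C4 distance of 1.46 Å at the path's product end. The saddle point has O1-C4 measuring 1.98 Å and C4-Br3 at 2.57 Å at the transition state. Throughout, GFN2-xTB supplied the Wiberg bond orders and the charges. Read that way, the same structure has a bond order of 0.33 for O1-C4 at the saddle and a bond order of 0.42 for C4-Br3. C7-O1 is drawn as a single bond on both sides. What does the calculation give for it? The saddle point carries a bond order of 1.41 for C7-O1. Now the charge between the partners: the substrate has given up charge at the saddle point, and the allyl bromide has taken up charge at the saddle point.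

How large is the barrier, then? Both energies and geometries were obtained with OrbMol v2 (a neural network potential). For the energy, values are gas-phase electronic energy, counted from the two partners' complex, if nothing else is said. The calculation shows a barrier that comes to 16.5 kcal/mol. The path was followed from a single initial conformer. The potential mimics ωB97M-V with def2-TZVPD.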